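`O=c1o[cH:4][cH:8][cH:3][cH:1]1.C1CC1[CH:6]=[CH2:2]>>O=C1O[C@H:4]2[CH:8]=[CH:3][C@@H:1]1[CH2:2][C@H:6]2C1CC1`

`O=c1o[cH:4][cH:8][cH:3][cH:1]1.CCS[CH:6]=[CH2:2]>>CCS[C@H:6]1[C@H:4]2OC(=O)[C@H:1]([CH:3]=[CH:8]2)[CH2:2]1`

As drawn, from left to right, either reaction is a Diels-Alder reaction of a 2-pyrone with an alkene.

Both members start from the same pyrone ring: a carbonyl carbon, the ring oxygen next to it, then C4, C8, C3 and C1, with C1 joined back to the carbonyl carbon. Both also use an alkene, C2-C6, whose C2 is a methylene end. In the cyclopropyl member and the ethylthio member alike, two bonds form, C1-C2 and C4-C6, and no bond breaks as drawn. C2-C6 drops to a single bond, as do C1-C3 and C8-C4, and C3-C8 rises to a double bond. The one group that is changed sits on C6, an atom that takes part in the new bond C4-C6. In the cyclopropyl member it is a three-membered carbon ring, joined to C6 through one ring carbon; in the ethylthio member it is a sulfur atom on C6 that carries an ethyl group. Each product is a bridged bicyclic lactone. C1 and C4 are the bridgeheads, linked by three two-atom bridges: the ester unit, C3-C8 and C2-C6, with the changed group still on C6.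

Every barrier below is an electronic energy in the gas phase; which barrier is the lower is said only for gaps over 1.0 kcal/mol; the energies at both levels rest on the geometries optimised at B3LYP-D3(BJ)/def2-SVP; either member's barrier starts from the separated molecules.

At B3LYP/def2-SVP the calculation gives 27.6 kcal/mol for the cyclopropyl member and 29.1 kcal/mol for the ethylthio member; between the two lies a gap of 1.5 kcal/mol, the cyclopropyl member being the lower.

The barriers at B3LYP-D3(BJ)/def2-SVP are 17.6 kcal/mol for the cyclopropyl member and 18.1 kcal/mol for the ethylthio member: the two lie 0.5 kcal/mol apart, too close to call.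

The barriers move by -10.0 kcal/mol for the cyclopropyl member and by -11.0 kcal/mol for the ethylthio member between B3LYP/def2-SVP and B3LYP-D3(BJ)/def2-SVP: the gap (the ethylthio member's barrier less the cyclopropyl member's) goes from +1.5 kcal/mol to +0.5 kcal/mol and so moves by 1.0 kcal/mol.

For the 178 pairs counted in this class, which 125 reactions make up, the same change of level moves a barrier by 11.0 kcal/mol in the median and a pair's gap by 0.8 kcal/mol, sizes without sign; eight of ten gaps move by 1.4 kcal/mol or less; the order that is called at B3LYP/def2-SVP, in 122 pairs, stands at B3LYP-D3(BJ)/def2-SVP in 107, is turned round in 1 and is too close to call in 14; this pair is one of those counted.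

With a further pair of the class in view, the gap at B3LYP/def2-SVP carries over to B3LYP-D3(BJ)/def2-SVP as it is, within 1.4 kcal/mol in eight cases of ten; against a gap's 0.8 kcal/mol, a barrier's own median move is 11.0 kcal/mol: twice as much or more; these numbers leave aside how near either level comes to the truth.

Here the gap moves by 1.0 kcal/mol, which is within the allowance of 1.4 kcal/mol; the pair's order, called at B3LYP/def2-SVP, comes too close to call at B3LYP-D3(BJ)/def2-SVP.

How often such an estimate holds was counted on some computed cases of the class; for further cases it may hold less often.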